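Question: which bonds change in the step `C#[C:9][CH:3](C)[NH:6]C=O>>C/[C-:3]=[NH+:6]/C=O.C#[CH:9]`, and what barrier does the calculation give for it?

As drawn, C3 of the reactant `C#[C:9][CH:3](C)[NH:6]C=O` is a saturated carbon with four substituents: a methyl group, the hydrogen H3, an ethynyl group attached through C9, and the nitrogen N6. The reactant is a formamide: N6 carries one hydrogen and a formyl group. C9 is the inner carbon of the triple bond and has C3 as its one other neighbour. In this step a carbon-hydrogen bond forms, a carbon-carbon bond breaks, a carbon-hydrogen bond breaks and a carbon-nitrogen single bond becomes a double bond; the steps of its class, steps that start from one molecule, taken from two public data sets and computed anew, all share this pattern of bonds between the same elements. For the class it counts which bonds change and which of them share an atom, nothing else in the molecule; no member has more than 10 non-hydrogen atoms.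

One molecule gives two. H3 passes from C3 to C9: C3-H3 breaks and C9-H3 forms. C3-C9 breaks in the same step, and the two carbons of the triple bond become ethyne, `C#[CH:9]`, in which C9 now bears the former H3. At the saddle point three of the four named atoms, C3, C9 and H3, form a ring, and N6 lies outside it. In the other product, `C/[C-:3]=[NH+:6]/C=O`, C3-N6 has risen to a double bond; C3 bears the methyl group and a formal negative charge, and N6 bears a formal positive charge.

One level throughout, B3LYP-D3(BJ)/def2-SVP, gas phase, geometries and harmonic frequencies included; in this class one molecule passes through the saddle point; each barrier is taken from the minimum at the reactant end of the path. Zero-point energy is what a molecule's vibrations keep at absolute zero; a barrier takes in its change from starting point to saddle point. This step's barrier goes from 86.5 kcal/mol in electronic energy to 81.2 kcal/mol with zero-point energy: by -5.3 kcal/mol. Counted over 89 of the class's steps, the correction has a median of -5.0 kcal/mol; the middle four fifths reach from -5.6 kcal/mol to -4.2 kcal/mol; the step told here lies inside that range. For a further step of the class: its electronic barrier less 5.0 kcal/mol, margin 0.8 kcal/mol: enough in at least four of five counted steps. Tried on this step: 86.5 kcal/mol with 5.0 kcal/mol taken off comes to 81.5 kcal/mol; the calculation gives 81.2 kcal/mol: 0.3 kcal/mol off, inside the margin.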